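In the step `Br[c:3]1[cH:6][cH:4]o[cH:9]1.C1CC[C:2](=[S:7])CC1>>Br[C:3]1=[CH:6][C@H:4]2O[C@@H:9]1[S:7][C:2]21CCCCC1`, a bromine atom sits on C3, directly next to the reacting carbon C9, and the other reacting carbon, C4, has C6, which bears hydrogen, as its carbon neighbour. The step drawn here, read from left to right, is a hetero-Diels-Alder reaction of a diene with a thiocarbonyl compound. The diene is the furan `Br[c:3]1[cH:6][cH:4]o[cH:9]1`, in which C4 and C9 each carry one hydrogen and flank the ring oxygen. The partner `[S:7]=[C:2]1CCCCC1` is cyclohexanethione: its thiocarbonyl carbon C2 belongs to a six-membered carbocycle, bears two methylene groups and is doubly bonded to S7. Two bonds form, C4-C2 and C9-S7. C2-S7 drops to a single bond, as do C4-C6 and C3-C9, and C6-C3 rises to a double bond. The product `Br[C:3]1=[CH:6][C@H:4]2O[C@@H:9]1[S:7][C:2]21CCCCC1` contains a new six-membered ring of C4, C6, C3, C9, S7 and C2, spanned by the oxygen bridge between C4 and C9. C4 and C9 are bridgehead carbons, C2 is a spiro carbon shared with the carbocycle, and S7 is a sulfide sulfur linking C2 to C9. Barriers from the separated molecules, in electronic energy, in the gas phase, on geometries optimised at B3LYP-D3(BJ)/def2-SVP. This step's barrier is 8.4 kcal/mol at B3LYP-D3(BJ)/def2-SVP and 12.5 kcal/mol at B3LYP-D3(BJ)/def2-TZVP: it moves by +4.1 kcal/mol. In its class, 148 steps computed alike, the same change comes to +3.6 kcal/mol in the median and to between +2.6 kcal/mol and +4.5 kcal/mol in eight of ten: this step lies inside that span. For a next step computed alike expect the barrier at B3LYP-D3(BJ)/def2-TZVP within 1.0 kcal/mol of its barrier at B3LYP-D3(BJ)/def2-SVP plus the class's median: in the class itself that held for eight of ten or more of the steps. Taken as it is, this step's barrier at B3LYP-D3(BJ)/def2-SVP misses the one at B3LYP-D3(BJ)/def2-TZVP by 4.1 kcal/mol; the sum with the median, 12.0 kcal/mol, is 0.5 kcal/mol off, within the allowance. This step is one of the 148 steps counted.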